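Shown `CO[C:9]([O:3][C@H:4]([Si](C)(C)C)[CH:2]=[CH2:7])=[CH2:8]>>CO[C:9](=[O:3])[CH2:8][CH2:7]/[CH:2]=[CH:4]\[Si](C)(C)C`, the forecaster thought of one cyclic shift of six atoms. The step drawn here, read from left to right, is a Claisen-type [3,3]-sigmatropic rearrangement of an allyl vinyl or allyl aryl ether, sulfide or amine. The forecaster pictured C8 reaching across to C7 while O3-C4 let go, with O3, C9, C8, C7, C2 and C4 passing through a single ring.

The drawing itself gives the changes. In the reactant, O3 bridges C9 and C4, C9 also carries a methoxy group, and C4 carries a trimethylsilyl group and the vinyl end made of C2 and C7. C8-C7 forms and O3-C4 breaks. C9-O3 rises to a double bond, C4-C2 rises to a double bond, C8-C9 drops to a single bond and C2-C7 drops to a single bond. On the product side, C9 is the carbonyl carbon of a methyl ester, and a chain through C8 and C7 runs from it to the alkene of C2 and C4, which bears the silyl group.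

The forecaster reasoned that the two oxygens on C9 would raise the electron density on C8. It reasoned that the forming bond would then be stronger and earlier than in a plain allyl vinyl ether. The forecaster thought the silyl group would stabilize positive and radical-like character on C4 as the carbon-oxygen bond stretched, and that this would loosen that bond further. The forecaster expected C8-C7 to be still long, at a distance normal for a bond forming in a shift of this kind. It expected O3-C4 to be moderately stretched. The forecaster argued that help from both ends should bring the barrier well below that of the unsubstituted parent reaction. The forecaster concluded that a long forming bond and a moderately stretched breaking bond in a quite exothermic reaction would place the transition state centrally.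

Now to the computed path. The path has a single stage. Take the forming bond. The path ends with C8-C7 measuring 1.55 Å at the product end of the path, and the optimised saddle point has C8-C7 measuring 2.55 Å at the transition state. The forecast of 2.22 Å for C8-C7 proved 0.33 Å too short. The breaking bond comes next: the path opens with O3-C4 measuring 1.44 Å at the reactant end of the path, and the saddle point has O3-C4 measuring 1.89 Å at the transition state. The forecast of 2.02 Å for O3-C4 proved 0.13 Å too long, which counts as a hit.

Then the energies, where unless something else is named, an energy here is an enthalpy at ωB97M-V/def2-TZVP on geometries from B3LYP-D3(BJ)/def2-SVP in the gas phase and a barrier is counted from the reactant at its lowest located minimum. The calculation sets the overall balance of the step at a reaction energy that comes to -38.0 kcal/mol between the reactant and the product, each at its lowest located minimum, in enthalpy at ωB97M-V/def2-TZVP//B3LYP-D3(BJ)/def2-SVP in the gas phase. The climb to the saddle point comes out as a 24.1 kcal/mol barrier above the reactant at its lowest located minimum, in enthalpy at ωB97M-V/def2-TZVP//B3LYP-D3(BJ)/def2-SVP in the gas phase. The blind forecast of 22.0 kcal/mol for the barrier in enthalpy above the reactant at its lowest located minimum at ωB97M-V/def2-TZVP//B3LYP-D3(BJ)/def2-SVP in the gas phase proved 2.1 kcal/mol too low.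

How far along the path does the saddle point stand? By bond order is meant the Wiberg bond order in the IAO basis, by charge the IAO charge, at B3LYP-D3(BJ)/def2-SVP. The two bonds that form and break carry a bond order of 0.21 for C8-C7 at the transition state and a bond order of 0.48 for O3-C4. The ring's other bonds come next. The saddle point has a bond order of 1.31 for C9-O3 and a bond order of 1.28 for C4-C2. Beside these stand a bond order of 1.53 for C8-C9 and a bond order of 1.66 for C2-C7. Measured as progress, C8-C7 has covered 22% of the way to its product bond order, and O3-C4 has covered 48% of the way to its product bond order. Along the path C8-C7 lags behind O3-C4. On average the two forming and breaking bonds stand at 35% of their change in bond order at the transition state. The blind forecast that the transition state would be central does not hold: the saddle point is early.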